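`CCC[NH2+:5][BH3-:8].C[N:2]=[CH2:9]`

On the nitrogen N5 of `[BH3-:8][NH2+:5]CCC` sit a propyl group, two hydrogens, H5 among them, and the boron B8, which bears three hydrogens, H8 among them; N5 carries a formal positive charge and B8 a formal negative one. In `[CH2:9]=[N:2]C` a methyl group sits on N2, which is joined by a double bond to the methylene end C9. The whole step reads `CCC[NH2+:5][BH3-:8].C[N:2]=[CH2:9]>>CCC[NH:5][BH2:8].C[NH:2][CH3:9]`. The step drawn here, read from left to right, is a transfer of two hydrogens from an amine borane to an imine. The bonds H5-N5 and B8-H8 break, the bonds H5-N2 and H8-C9 form, and C9-N2 drops to a single bond. New in `[BH2:8][NH:5]CCC` is the absence of formal charges, with one hydrogen on N5 and two on B8; in `C[NH:2][CH3:9]` N2 now bears the former H5 and C9 bears the former H8. Harmonic frequencies, geometries and energies all come from B3LYP-D3(BJ)/def2-SVP, gas phase; both barriers are heights above the separated molecules; throughout this class two molecules meet at the saddle point. At absolute zero the vibrations still hold energy, the zero-point energy; its change up to the saddle point corrects the electronic barrier. This step's barrier is 5.4 kcal/mol in electronic energy and 4.0 kcal/mol with zero-point energy: a correction of -1.4 kcal/mol. 113 steps counted for the class: a median correction of -1.4 kcal/mol, four in five between -1.9 kcal/mol and -0.8 kcal/mol; this step's correction lies inside that range. The class's lesson for a further step: electronic barrier less 1.4 kcal/mol for the barrier with zero-point energy; a margin of 0.6 kcal/mol covered at least four in five counted steps. 5.4 kcal/mol less 1.4 kcal/mol leaves 4.0 kcal/mol; computed: 4.0 kcal/mol; the gap, 0.0 kcal/mol, lies inside the margin. B3LYP-D3(BJ)/def2-SVP puts this step's electronic barrier too low: on the same geometries ωB97M-V/def2-TZVP gives 14.4 kcal/mol.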